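`CC[N-:6]/[N+:7](C)=[N:2]/C.FC(F)[C:9]#[CH:3]`

Two dipoles meet the same alkyne, `[CH:3]#[C:9]C(F)F`. In it C9 carries the difluoromethyl group and C3 a hydrogen. Each dipole is a chain of three nitrogens: N2 carries a methyl group, the central N7 carries a methyl group and a formal positive charge, and the end atom N6 has a formal negative charge. The ethyl member, `CC[N-:6]/[N+:7](C)=[N:2]/C`, has an ethyl group on N6. The trifluoroacetyl member, `C/[N:2]=[N+:7](\C)[N-:6]C(=O)C(F)(F)F`, has a trifluoroacetyl group there. Nothing else differs. The change therefore sits directly on an atom that gains a bond: N6-C9 forms at one end of the chain and N2-C3 forms at the other, closing a ring of five atoms.

What should this swap do to the barrier? The forecaster reasoned that the difluoromethyl group would lower the empty orbital of the alkyne. It reasoned that the filled orbital of the dipole would then do the work. The barrier should fall as the dipole becomes richer in electrons. The forecaster expected an ethyl group on N6 to leave the negative charge there largely in place. The forecaster expected the trifluoroacetyl group to drain that charge into the carbonyl oxygen. It reasoned that this would stabilise the starting dipole and lower its filled orbital. It argued that this conjugation would be partly broken on bonding to C9 with a cost in distortion. The forecaster expected the ethyl member to have the lower barrier and guessed a size for the gap.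

Energies are given in electronic energy at ωB97M-V/def2-TZVP//B3LYP-D3(BJ)/def2-SVP in the gas phase, unless something else is named, and a barrier is counted from the separated molecules. The blind forecast that the ethyl member would have the lower barrier does not hold: the barrier in electronic energy above the separated molecules at ωB97M-V/def2-TZVP//B3LYP-D3(BJ)/def2-SVP in the gas phase for the trifluoroacetyl member, 8.6 kcal/mol, is lower than that for the ethyl member, 13.7 kcal/mol. On the size of the gap, the blind forecast of 4.0 kcal/mol for the gap by which the ethyl member would lie below the other, both barriers taken in electronic energy above the separated molecules at ωB97M-V/def2-TZVP//B3LYP-D3(BJ)/def2-SVP in the gas phase, came out 9.1 kcal/mol too large. In the calculation, the barrier in electronic energy above the separated molecules at ωB97M-V/def2-TZVP//B3LYP-D3(BJ)/def2-SVP in the gas phase of the ethyl member lies 5.1 kcal/mol above that of the trifluoroacetyl member.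

What do the two transition states look like at the new bonds? The changed group sits on N6, and the bonds to ask about are N6-C9 and its partner at the other end of the chain, N2-C3. N2-C3 at the transition state of the trifluoroacetyl member, 2.08 Å, is shorter than N6-C9, 2.22 Å. Turning to the ethyl member, N2-C3 at the transition state of the ethyl member, 2.07 Å, is shorter than N6-C9, 2.21 Å.

How do the members compare in the progress of these bonds? By bond order is meant the Wiberg bond order in the IAO basis, at B3LYP-D3(BJ)/def2-SVP. The two members are about the same in the N2-C3 distance, the N6-C9 distance, the share of its change in bond order that N2-C3 has made and the share of its change in bond order that N6-C9 has made, all at the transition state. Placed along the path, the transition state is early in both members.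

Where does the step end? Once the ring has closed, the reaction energy in electronic energy between the separate, relaxed molecules of the two sides at ωB97M-V/def2-TZVP//B3LYP-D3(BJ)/def2-SVP in the gas phase for the trifluoroacetyl member, -65.8 kcal/mol, is lower than that for the ethyl member, -59.3 kcal/mol.

One question remains: the two barriers at the level used for the geometries. The barrier in electronic energy above the separated molecules at B3LYP-D3(BJ)/def2-SVP in the gas phase for the trifluoroacetyl member, 2.2 kcal/mol, is lower than that for the ethyl member, 9.3 kcal/mol.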